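Start with the drawn reactant, `[CH2:3]=[C:4](C)CC(=O)[CH:9](C)[OH:6]`. C9 is a carbinol carbon: it carries a methyl group, the hydrogen H9, the hydroxyl oxygen O6 with its hydrogen H6, and it sits directly next to a ketone carbonyl. On the other side of that carbonyl comes a methylene group, and then C4, the inner carbon of an alkene. C4 bears a methyl group and is double-bonded to the terminal methylene C3.

The product is `C[C:9](=[O:6])C(=O)C[CH:4](C)[CH3:3]`. Both hydrogens of the carbinol have gone across to the alkene within the same molecule. C4-H9 forms and C3-H6 forms, while C9-H9 breaks and O6-H6 breaks. C9-O6 rises to a double bond, which leaves two carbonyl groups side by side, and C4-C3 drops to a single bond, which leaves an isobutyl end. With labels, the step is `C[C:4](CC(=O)[CH:9](C)[OH:6])=[CH2:3]>>C[CH:4](CC(=O)[C:9](C)=[O:6])[CH3:3]`. At the saddle point the reacting atoms form a ring of six atoms. The saddle point and the minima on both sides of it were optimised at B3LYP-D3(BJ)/def2-SVP; every other level is a single point on those geometries.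

How high is the barrier for handing over two hydrogens in this way? By how much does the answer depend on the level that is named beside it? One convention comes before any energy: unless something else is named, an energy here is an electronic energy at B3LYP-D3(BJ)/def2-SVP in the gas phase, and a barrier is counted from the minimum at the reactant end of the path.

The shifts come before the barriers, beginning with the level of closest name. Set against B3LYP-D3(BJ)/def2-SVP, B3LYP/def2-SVP//B3LYP-D3(BJ)/def2-SVP moves the barrier, counted from the minimum at the reactant end of the path, by 0.9 kcal/mol, which counts as about the same, both in electronic energy in the gas phase. Next is a level that changes name in both of its parts. Set against B3LYP-D3(BJ)/def2-SVP, M06-2X/def2-TZVP//B3LYP-D3(BJ)/def2-SVP raises the barrier, counted from the minimum at the reactant end of the path, by 9.6 kcal/mol, both in electronic energy in the gas phase. The third level shares its second part with the one just named. Set against B3LYP-D3(BJ)/def2-SVP, ωB97M-V/def2-TZVP//B3LYP-D3(BJ)/def2-SVP raises the barrier, counted from the minimum at the reactant end of the path, by 6.8 kcal/mol, both in electronic energy in the gas phase.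

Now the barriers themselves, in that order of levels. For this double hydrogen transfer, on the geometries optimised at B3LYP-D3(BJ)/def2-SVP, the saddle point's and those of the minima on both sides, the barrier in electronic energy above the minimum at the reactant end of the path in the gas phase comes to 45.5 kcal/mol at B3LYP-D3(BJ)/def2-SVP, 46.4 kcal/mol at B3LYP/def2-SVP, 55.2 kcal/mol at M06-2X/def2-TZVP and 52.4 kcal/mol at ωB97M-V/def2-TZVP.

What is left is the energy of the dione against the hydroxy ketone. At the geometry's own level the computed result is a -14.5 kcal/mol reaction energy in electronic energy between the minima at the two ends of the path at B3LYP-D3(BJ)/def2-SVP in the gas phase. The next level has a -15.3 kcal/mol reaction energy in electronic energy between the minima at the two ends of the path at B3LYP/def2-SVP//B3LYP-D3(BJ)/def2-SVP in the gas phase. Then comes a -10.7 kcal/mol reaction energy in electronic energy between the minima at the two ends of the path at M06-2X/def2-TZVP//B3LYP-D3(BJ)/def2-SVP in the gas phase. The final single point yields a -12.6 kcal/mol reaction energy in electronic energy between the minima at the two ends of the path at ωB97M-V/def2-TZVP//B3LYP-D3(BJ)/def2-SVP in the gas phase.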